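What does a phenoxy group change when `[CH:6]1=[N:7][C@H:5]2CC[C@@H:2]1[N:3]=[N:4]2` gives up nitrogen?

Start with the bonds: C2-N3 and N4-C5 have to break, and no bond between separate atoms has to form, as the whole reaction drawn with labels tells you: `C1C[C@H:5]2[N:4]=[N:3][C@@H:2]1[CH:6]=[N:7]2>>C1C[CH:5]=[N:7][CH:6]=[CH:2]1.[N:3]#[N:4]`. Along the way N3-N4 ends as the triple bond of nitrogen, C2-C6 rises to a double bond, C5-N7 rises to a double bond, and N7-C6 drops to a single bond.

The phenoxy member is `[CH:6]1=[N:7][C@@H:5]2[N:4]=[N:3][C@H:2]1C[C@H]2Oc1ccccc1`. Its group replaces one hydrogen on the two-carbon bridge, at the bridge carbon joined to C5. That carbon neither makes nor breaks a bond itself, but C5 loses one, and the change therefore sits next to a reacting atom. C2 lies at the other end of the bridge.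

Two questions are open. What happens to the barrier? And how does N4-C5, the bond beside the group, stand against C2-N3 at the transition state?

For the energies, note that unless something else is named, barriers are counted from the reactant at its lowest located minimum and given in electronic energy, in the gas phase, at ωB97M-V/def2-TZVP//B3LYP-D3(BJ)/def2-SVP. The hydrogen member has a barrier of 11.4 kcal/mol in electronic energy above the reactant at its lowest located minimum at ωB97M-V/def2-TZVP//B3LYP-D3(BJ)/def2-SVP in the gas phase for the hydrogen member. The phenoxy member comes to a barrier of 10.4 kcal/mol in electronic energy above the reactant at its lowest located minimum at ωB97M-V/def2-TZVP//B3LYP-D3(BJ)/def2-SVP in the gas phase for the phenoxy member. Set side by side, the barrier in electronic energy above the reactant at its lowest located minimum at ωB97M-V/def2-TZVP//B3LYP-D3(BJ)/def2-SVP in the gas phase of the phenoxy member lies 1.1 kcal/mol below that of the hydrogen member.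

Now the two bonds, and for their progress, by bond order is meant the Wiberg bond order in the IAO basis, at B3LYP-D3(BJ)/def2-SVP. Take N4-C5 and set it against C2-N3 in the hydrogen member: at the transition state of the hydrogen member, C2-N3 and N4-C5 are about equally far along. Turning to the compound with the group on the bridge, at the transition state of the phenoxy member, C2-N3 and N4-C5 are about equally far along. Across the pair, the two members are about the same in the mean share of their change in bond order that the two breaking bonds have made, the share of its change in bond order that C2-N3 has made, the share of its change in bond order that N4-C5 has made and the synchronicity, all at the transition state.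

Where on the path does the saddle point lie? The transition state is early in both members.

And where does the step end? The reaction energy in electronic energy between the separate, relaxed molecules of the two sides at ωB97M-V/def2-TZVP//B3LYP-D3(BJ)/def2-SVP in the gas phase for the hydrogen member, -33.2 kcal/mol, and that for the phenoxy member, -33.8 kcal/mol, are about the same.

The final thing to look at is the pair of barriers again, from the calculation that produced the geometries. The barrier in electronic energy above the reactant at its lowest located minimum at B3LYP-D3(BJ)/def2-SVP in the gas phase for the hydrogen member, 7.7 kcal/mol, and that for the phenoxy member, 7.2 kcal/mol, are about the same.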